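Both paths start from one four-membered ring, a cyclobutenone with two substituents: `C[C@H:1]1[C:5](=O)[CH:9]=[C:7]1c1ccco1`. The ring atoms are C1, C5, C9 and C7. C5 carries the carbonyl oxygen, C1 carries a methyl group and one hydrogen, C7 carries a furan ring, and C9 carries one hydrogen. The E-alkene path is drawn as `C[C@H:1]1[C:5](=O)[CH:9]=[C:7]1c1ccco1>>C/[CH:1]=[C:7](/c1ccco1)[CH:9]=[C:5]=O`, and the Z-alkene path as `C[C@@H:1]1[C:5](=O)[CH:9]=[C:7]1c1ccco1>>C/[CH:1]=[C:7](\c1ccco1)[CH:9]=[C:5]=O`. The two drawings of the starting ring are mirror images, but either enantiomer can take either path.

The changes in bonding are the same on both. C5-C1 breaks, and the ring is gone. C5-C9 rises to a double bond, and this gives the ketene end of the open chain. C7-C1 rises to a double bond. C9-C7 drops to a single bond. The methyl group stays on C1 and the furan ring stays on C7. The two products have the same connections between their atoms, and they differ in one feature alone: the arrangement about the new double bond between C1 and C7. The paths therefore go by the names of their alkenes.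

This leaves several questions open. What has happened to C5-C1 by each transition state? Where on its path does each transition state stand? How high is each barrier? What sets the two transition states apart, and do the two open chains differ in reaction energy as well?

The breaking bond is the place to begin, and a measure is needed for it: the bond orders are of Wiberg's kind, in the IAO basis, at B3LYP-D3(BJ)/def2-SVP. Along the two paths, C5-C1 has made 58% of its change in bond order at the E-alkene transition state, and C5-C1 has made 56% of its change in bond order at the Z-alkene transition state. For the place of each saddle point on its path, the transition state is central in both paths.

Now the heights. For what comes next, unless the sentence names something else, read every energy as electronic energy at ωB97M-V/def2-TZVP on geometries from B3LYP-D3(BJ)/def2-SVP in the gas phase and every barrier as measured from the minimum at the reactant end of the path. Setting one path beside the other, going from the E-alkene path to the Z-alkene path lowers the barrier in electronic energy above the minimum at the reactant end of the path at ωB97M-V/def2-TZVP//B3LYP-D3(BJ)/def2-SVP in the gas phase by 3.6 kcal/mol, from 31.5 kcal/mol to 27.9 kcal/mol. On this comparison, the Z-alkene path is favoured over the E-alkene path, of the paths computed.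

What sets the two transition states apart? The one bond that breaks is where to look, and the share of its change in bond order that C5-C1 has made at the E-alkene transition state, 58%, and that at the Z-alkene transition state, 56%, are about the same.

The two ends of the paths remain to be compared, the ring on one side and the open chain on the other. In the calculation, the reaction energy in electronic energy between the minima at the two ends of the path at ωB97M-V/def2-TZVP//B3LYP-D3(BJ)/def2-SVP in the gas phase on the E-alkene path, 1.2 kcal/mol, is lower than that on the Z-alkene path, 3.2 kcal/mol.

The method used for the geometries gives barriers of its own, and the reader can set them beside those above. The E-alkene path has a barrier of 28.8 kcal/mol in electronic energy above the minimum at the reactant end of the path at B3LYP-D3(BJ)/def2-SVP in the gas phase on the E-alkene path. The Z-alkene path has a barrier of 25.0 kcal/mol in electronic energy above the minimum at the reactant end of the path at B3LYP-D3(BJ)/def2-SVP in the gas phase on the Z-alkene path.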